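A: On seeing `[H]/N=[C:9](/OC(=C)[CH:7]=[O:5])[C:8]#N` beside `[H]/N=[C:9]1/OC(=C)[CH:7]([C:8]#N)[O:5]1`, the forecaster thought of a cyano group handed over inside one molecule while a ring closes.

B: Let us read the drawings for ourselves. Which bonds change?

A: In the reactant C9 carries the cyano carbon C8, an imine nitrogen and an ether oxygen. C7 is the aldehyde carbon, and O5 is its oxygen. In the product C9-O5 is a new bond, C7-C8 is a new bond, and C9-C8 is lost. The carbon-oxygen double bond C7-O5 drops to a single bond.

B: So the product holds a ring of five atoms, with the cyano group on C7. And the reacting atoms?

A: C7, C8, C9 and O5 make a ring of four atoms at the saddle point.

B: How did the forecaster argue toward a barrier?

A: The forecaster reasoned that the cyano group could leave a carbon that is gaining a bond to oxygen, since the imine nitrogen could take up charge. It thought the aldehyde carbon would be ready to receive the cyano carbon. The forecaster judged that a shift of this kind without any helper in the gas phase should cost something. It expected the ring closure and the imine nitrogen to bring that cost down a little.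

B: And the geometry?

A: The forecaster pictured the cyano carbon roughly between its two partners. It expected that carbon to sit somewhat closer to C9, and it reasoned that the forming bond should be the longer of the two. The forecaster concluded that making and breaking would be balanced, and that the transition state should be central.

B: Now the saddle point as the calculation has it. The lengths, please.

A: The calculation gives 2.35 Å for C7-C8 and 1.94 Å for C9-O5 and 2.42 Å for C9-C8 at the transition state. The guess that the cyano carbon would sit closer to C9, with the forming bond the longer, does not hold: it sits slightly closer to C7.

B: Before bond orders, say what the words mean.

A: Here by bond order is meant the Wiberg bond order in the IAO basis, by charge the IAO charge, at B3LYP-D3(BJ)/def2-SVP on the data set's geometries. The calculation gives C9-C8 with a bond order of 0.18 at the transition state and C7-C8 with a bond order of 0.19. For the ring-closing contact it gives C9-O5 with a bond order of 0.34, and for the former carbonyl C7-O5 with a bond order of 1.58.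

B: How far has each bond come?

A: On the breaking bond: C9-C8 has made 82% of its change in bond order. On the two new bonds: C7-C8 has made 19% of its change in bond order, and C9-O5 has made 32% of its change in bond order. So breaking runs ahead of making, against the guess that the two would be balanced. Over the whole set, the three forming and breaking bonds have made 44% of their change in bond order on average.

B: And the cyano carbon between its partners, what charge does it hold?

A: The calculation gives C8 with a charge of -0.30 e and C9 with a charge of 0.50 e.

B: Then the energies. State the convention.

A: For all that comes now, the level is B3LYP-D3/TZVP in the gas phase and the energies are given in electronic energy, unless something else is named; a barrier is counted from the reactant as the data set optimised it on its own. The RGD1 data set gives the energies, at B3LYP-D3/TZVP; ours, on the set's geometries, are the bond orders and charges, at B3LYP-D3(BJ)/def2-SVP; the set assigned the saddle point to this reaction with a trained classifier, and it reports no path followed from it at a DFT level. The calculation gives a 70.7 kcal/mol barrier in electronic energy at B3LYP-D3/TZVP in the gas phase (above the reactant as the data set optimised it on its own).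

B: And the two sides against each other?

A: The calculation gives a -8.3 kcal/mol reaction energy in electronic energy at B3LYP-D3/TZVP in the gas phase (between the molecules of the two sides, each as the data set optimised it on its own). For the way back it gives a reverse barrier in electronic energy at B3LYP-D3/TZVP in the gas phase (above the product as the data set optimised it on its own) that comes to 79.0 kcal/mol.

B: Take the verdicts item by item. The barrier?

A: On the barrier: the blind forecast of 28.0 kcal/mol for the barrier in electronic energy at B3LYP-D3/TZVP in the gas phase (above the reactant as the data set optimised it on its own) lies 42.7 kcal/mol under the calculated value.

B: The new carbon-carbon bond?

A: On its length: the blind forecast of 2.15 Å for C7-C8 at the transition state is 0.20 Å shorter than the calculated value.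

B: The breaking one?

A: On its length: the forecast of 2.00 Å for C9-C8 is 0.42 Å shorter than the calculated value.

B: And the look of the transition state?

A: On its position: the blind forecast that the transition state would be central holds: the transition state is central.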